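`CO[C:2]([O:4][C@H:8](c1ccccc1F)[CH:9]=[CH2:5])=[CH2:3]`

C2 carries a methoxy group and O4, and it is double-bonded to the methylene end C3. O4 leads on to C8. C8 bears a phenyl ring with a fluorine beside the point of attachment, and also a vinyl group made of C9 and C5.

Which bonds change? The step as drawn is `CO[C:2]([O:4][C@H:8](c1ccccc1F)[CH:9]=[CH2:5])=[CH2:3]>>CO[C:2](=[O:4])[CH2:3][CH2:5]/[CH:9]=[CH:8]/c1ccccc1F`. As drawn, from left to right, this step is a Claisen-type [3,3]-sigmatropic rearrangement of an allyl vinyl or allyl aryl ether, sulfide or amine. C3-C5 forms and O4-C8 breaks. C2-O4 rises to a double bond and C8-C9 rises to a double bond. C3-C2 drops to a single bond and C9-C5 drops to a single bond. At the transition state the reacting atoms form a ring of six atoms, a chair.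

How high should the climb be? The forecaster reasoned that the methoxy group on C2 would stabilise the partial positive charge developing there. It reasoned that the aryl group on C8 would stabilise the partial positive character developing at that carbon. The forecaster assumed that the chair would add no penalty. The forecaster concluded that these features should lower the barrier relative to a plain allyl vinyl ether.

How much energy should the step release? The forecaster expected the new ester group to make the step exothermic. It reasoned that the new alkene would gain conjugation with the aryl ring. It reasoned that a strong new carbon-carbon bond would replace a weakened carbon-oxygen bond.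

What does the calculation give for the barrier? Unless something else is named, barriers are counted from the reactant at its lowest located minimum and given in electronic energy, in the gas phase, at ωB97M-V/def2-TZVP//B3LYP-D3(BJ)/def2-SVP. The saddle point lies at a barrier of 22.4 kcal/mol at ωB97M-V/def2-TZVP//B3LYP-D3(BJ)/def2-SVP in the gas phase, in electronic energy, above the reactant at its lowest located minimum. The blind forecast of 23.0 kcal/mol for the barrier in electronic energy above the reactant at its lowest located minimum at ωB97M-V/def2-TZVP//B3LYP-D3(BJ)/def2-SVP in the gas phase lies 0.6 kcal/mol over the calculated value and counts as a hit.

Does the kind of energy matter? Zero-point energy comes in with a barrier of 21.1 kcal/mol at ωB97M-V/def2-TZVP//B3LYP-D3(BJ)/def2-SVP in the gas phase, in electronic energy with zero-point energy, above the reactant at its lowest located minimum. Enthalpy comes next, with a barrier of 20.9 kcal/mol at ωB97M-V/def2-TZVP//B3LYP-D3(BJ)/def2-SVP in the gas phase, in enthalpy, above the reactant at its lowest located minimum. The free energy of activation is the difference in free energy between the saddle point and the reactant, the quantity that enters the rate of the step. The harmonic treatment gives a barrier of 22.0 kcal/mol at ωB97M-V/def2-TZVP//B3LYP-D3(BJ)/def2-SVP in the gas phase, in free energy (harmonic, 1 M), above the reactant at its lowest located minimum. Taking the low modes after Grimme gives a barrier of 21.5 kcal/mol at ωB97M-V/def2-TZVP//B3LYP-D3(BJ)/def2-SVP in the gas phase, in free energy (low modes after Grimme, 1 M), above the reactant at its lowest located minimum.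

And the level of theory? One set of structures, the saddle point and the minima on both sides as optimised at B3LYP-D3(BJ)/def2-SVP, gives a barrier in electronic energy above the reactant at its lowest located minimum in the gas phase of 16.6 kcal/mol at B3LYP-D3(BJ)/def2-SVP, 14.5 kcal/mol at B3LYP-D3(BJ)/6-31G(d), 22.9 kcal/mol at M06-2X/6-311+G(d,p), 19.9 kcal/mol at PBE0-D3(BJ)/def2-SVP and 22.4 kcal/mol at ωB97M-V/def2-TZVP.

What does a solvent do? For acetonitrile, the barrier, counted from the reactant at its lowest located minimum, moves by 1.0 kcal/mol on the way from the gas phase into a conductor-like polarizable continuum model of acetonitrile, at B3LYP-D3(BJ)/def2-SVP, in electronic energy: the two values count as about the same. For toluene, the barrier, counted from the reactant at its lowest located minimum, moves by 0.5 kcal/mol on the way from the gas phase into a conductor-like polarizable continuum model of toluene, at B3LYP-D3(BJ)/def2-SVP, in electronic energy: the two values count as about the same.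

Where does the step lead? The path has a reaction energy of -41.0 kcal/mol at ωB97M-V/def2-TZVP//B3LYP-D3(BJ)/def2-SVP in the gas phase, in electronic energy, between the minima at the two ends of the path. The blind forecast of -24.0 kcal/mol for the reaction energy in electronic energy between the reactant and the product, each at its lowest located minimum at ωB97M-V/def2-TZVP//B3LYP-D3(BJ)/def2-SVP in the gas phase lies 13.6 kcal/mol over the calculated value.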